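Let us start from what is drawn. The reactant `C1[C:8](=[O:5])[NH:2][CH2:7][CH:3]=[CH:6]1` is a six-membered ring that holds an amide and an alkene. The carbonyl carbon C8 carries the oxygen O5 and the nitrogen N2, and N2 still has its hydrogen. N2 is bonded to the methylene C7, C7 to the alkene carbon C3, and C3 is double-bonded to C6. A second methylene, unlabelled, joins C6 back to C8.

Now the product, `[H]/[N:2]=[C:8]1/C[C@@H:6]([CH:3]=[CH2:7])[O:5]1`. Here we read a four-membered ring made of O5, C8, the unlabelled methylene and C6. C6 carries a vinyl group built from C3 and C7, and N2 stands outside the ring as an imine nitrogen on C8, keeping its hydrogen.

We can list the changes bond by bond. O5-C6 forms. C7-N2 breaks. C6-C3 drops to a single bond, while C3-C7 rises to a double bond. C8-N2 rises to a double bond, and O5-C8 drops to a single bond. At the saddle point the reacting atoms O5, C8, N2, C7, C3 and C6 form a ring of six atoms.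

So the questions on the board are these. How high is the barrier for this step at the level that gave the geometries? What does the step cost or return between its two minima? And how does each number read when other levels are applied as single points on the same set of structures?

Before any energy, our convention: energies are given in electronic energy at B3LYP-D3(BJ)/def2-SVP in the gas phase, unless something else is named, and a barrier is counted from the minimum at the reactant end of the path.

For the reaction energy, the geometry's own level yields a reaction energy in electronic energy between the minima at the two ends of the path at B3LYP-D3(BJ)/def2-SVP in the gas phase that comes to 40.7 kcal/mol. Next we have a reaction energy in electronic energy between the minima at the two ends of the path at M06-2X/def2-TZVP//B3LYP-D3(BJ)/def2-SVP in the gas phase that comes to 37.1 kcal/mol. The third level returns a reaction energy in electronic energy between the minima at the two ends of the path at ωB97M-V/def2-TZVP//B3LYP-D3(BJ)/def2-SVP in the gas phase that comes to 36.1 kcal/mol.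

Now the barrier, where keeping the structures of the saddle point and of the minima on both sides as B3LYP-D3(BJ)/def2-SVP gave them, the barrier in electronic energy above the minimum at the reactant end of the path in the gas phase is 78.5 kcal/mol at B3LYP-D3(BJ)/def2-SVP, 84.1 kcal/mol at M06-2X/def2-TZVP and 81.6 kcal/mol at ωB97M-V/def2-TZVP. We take the shifts one level after the other: set against B3LYP-D3(BJ)/def2-SVP, M06-2X/def2-TZVP//B3LYP-D3(BJ)/def2-SVP raises the barrier, counted from the minimum at the reactant end of the path, by 5.6 kcal/mol, both in electronic energy in the gas phase. Set against B3LYP-D3(BJ)/def2-SVP, ωB97M-V/def2-TZVP//B3LYP-D3(BJ)/def2-SVP raises the barrier, counted from the minimum at the reactant end of the path, by 3.1 kcal/mol, both in electronic energy in the gas phase.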